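The question: how high is the barrier of the step `c1cc(/[CH:3]=[CH:6]\[O:2][CH2:7][C:4]#[CH:5])co1>>c1cc([C@H:3]([CH:5]=[C:4]=[CH2:7])[CH:6]=[O:2])co1`, and what does its transition state look like?

The forecaster could see the two structures, the bonds that change, the level and the medium, and it could see no number of the calculation.

The step drawn here, read from left to right, is a propargyl Claisen-type [3,3]-sigmatropic rearrangement to an allene.

The reactant carries a furan ring on C3. C3 is double-bonded to C6, C6 is joined to O2, and O2 is joined to C7, the methylene carbon of a chain that ends in the triple bond C4-C5. In the step, C3-C5 forms and O2-C7 breaks. C6-O2 rises to a double bond and gives the aldehyde group of the product. C3-C6 drops to a single bond. C7-C4 rises to a double bond, and C4-C5 goes from a triple to a double bond. The reacting atoms C3, C6, O2, C7, C4 and C5 form a ring of six atoms at the transition state.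

The forecaster reasoned that the strong carbonyl bond would make the step exothermic. It reasoned that the alkyne must bend toward the allene geometry. It expected the linear carbon to be a poor partner for the new bond, and both costs should add to the barrier. The forecaster thought that the furan ring on C3 would lower the barrier by stabilising that carbon at the transition state. The forecaster expected O2-C7 to be clearly stretched at the transition state and C3-C5 to be still long. It reasoned that an oxygen leaving group and an alkyne partner would put bond breaking ahead of bond making. The forecaster concluded that a weak new bond and an exothermic step would give an early transition state.

Energies come next: barriers are counted from the reactant at its lowest located minimum; unless something else is named they are given in electronic energy, in the gas phase, at ωB97M-V/def2-TZVP//B3LYP-D3(BJ)/def2-SVP. For the two ends of the step the calculation gives a reaction energy of -18.8 kcal/mol in electronic energy between the separate, relaxed molecules of the two sides at ωB97M-V/def2-TZVP//B3LYP-D3(BJ)/def2-SVP in the gas phase. The climb to the saddle point comes out as a barrier in electronic energy above the reactant at its lowest located minimum at ωB97M-V/def2-TZVP//B3LYP-D3(BJ)/def2-SVP in the gas phase that comes to 33.7 kcal/mol. The blind forecast of 31.0 kcal/mol for the barrier in electronic energy above the reactant at its lowest located minimum at ωB97M-V/def2-TZVP//B3LYP-D3(BJ)/def2-SVP in the gas phase came out 2.7 kcal/mol too low.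

Now the geometry of that saddle point. The path has a single stage. The breaking bond starts from O2-C7 at 1.42 Å at the reactant end of the path and stretches to O2-C7 at 1.94 Å at the transition state. The forecast of 1.90 Å for O2-C7 came out 0.04 Å too short, which counts as a hit. The new bond ends with C3-C5 at 1.53 Å at the product end of the path, and on the way there the saddle point has C3-C5 at 2.40 Å at the transition state. The forecast of 2.30 Å for C3-C5 came out 0.10 Å too short, which counts as a hit.

How far has the electronic change gone around the ring? Here bond orders are Wiberg bond orders in the IAO basis and charges are IAO charges, at B3LYP-D3(BJ)/def2-SVP. The saddle point has a C3-C5 bond order of 0.24 at the transition state and an O2-C7 bond order of 0.43. On the oxygen side of the ring stand a C6-O2 bond order of 1.40 and a C3-C6 bond order of 1.45. On the propargyl side stand a C7-C4 bond order of 1.40 and a C4-C5 bond order of 2.49.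

The charges belong beside their starting values. Along this stretch of the path, O2 goes from a charge of -0.33 e on O2 at the reactant end of the path to a charge of -0.42 e on O2 at the transition state. C7 goes from a charge of -0.05 e on C7 at the reactant end of the path to a charge of -0.15 e on C7 at the transition state. At the new bond, C3 goes from a charge of -0.20 e on C3 at the reactant end of the path to a charge of -0.15 e on C3 at the transition state. Its partner C5 goes from a charge of -0.20 e on C5 at the reactant end of the path to a charge of -0.17 e on C5 at the transition state.

Last comes the position of the saddle point on the path. C3-C5 stands at 25% of its change in bond order, and O2-C7 stands at 55% of its change in bond order. At the transition state, O2-C7 is further along than C3-C5. The two forming and breaking bonds have made 40% of their change in bond order on average at the transition state. The blind forecast that the transition state would be early holds: the transition state is early.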